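Question: for the ring closure `C=CC[N+:3](=[CH2:4])[O-:2].C[Se][CH:8]=[CH2:7]>>C=CC[N:3]1[CH2:4][C@H:8]([Se]C)[CH2:7][O:2]1`, follow the path from the complex of the two partners to the product and say where the transition state lies, how high it stands and how the two new bonds develop.

Answer. Start with the groups on the reacting atoms. In `C=CC[N+:3](=[CH2:4])[O-:2]` the nitrogen N3 carries a formal positive charge and bears three things: an allyl group, the oxygen O2 with its formal negative charge, and the methylene carbon C4, to which it is drawn with a double bond. C4 itself carries only hydrogen. In `C[Se][CH:8]=[CH2:7]` the alkene carbon C8 bears the methylselanyl group, while C7 is an unsubstituted methylene end. The allyl double bond of the nitrogen partner appears unchanged in the product `C=CC[N:3]1[CH2:4][C@H:8]([Se]C)[CH2:7][O:2]1` and takes no part.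

Comparison of the drawings gives the bond changes. C4-C8 forms and O2-C7 forms. C4-N3 drops to a single bond, and C8-C7 drops to a single bond. The product ring has five members, namely O2, N3, C4, C8 and C7, and the selenium substituent ends on the ring carbon next to C4. At the transition state the reacting atoms form a ring of five atoms, and the arrangement is endo.

Three things remain open. Where on the path does the transition state lie? How far along is each of the two new bonds there? How high is the barrier?

Two conventions are needed for the walk along the path. On energies: unless something else is named, an energy here is an electronic energy at B3LYP-D3(BJ)/def2-SVP in the gas phase, and a barrier is counted from the complex of the two partners. On bonding: by bond order is meant the Wiberg bond order in the IAO basis.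

Look at the reactant end, and there at the two gaps that must close, carbon to carbon and oxygen to carbon. In the calculation, 3% into the stretch of the path in which the bonds change, the electronic energy at B3LYP-D3(BJ)/def2-SVP in the gas phase stands at 2.5 kcal/mol above the complex of the two partners; C4-C8 is 2.76 Å long (bond order 0.06), O2-C7 is 2.51 Å long (0.08).

The next thing to locate is the top of the energy profile. The computed path shows that the transition state lies at 50% of the stretch of the path in which the bonds change. At that place the two contacts can be inspected again: 50% into the stretch of the path in which the bonds change, the electronic energy at B3LYP-D3(BJ)/def2-SVP in the gas phase stands at 10.9 kcal/mol above the complex of the two partners; C4-C8 is 2.18 Å long (bond order 0.39), O2-C7 is 2.08 Å long (0.38). As for the two new bonds against each other, C4-C8 and O2-C7 are about equally far along at the transition state. On the character of the saddle point, judged by how far the bond changes have come, the transition state is early. Does the path contain a pause between the bond changes? The calculation finds that along the path the bonds change in one stage.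

The height is now fixed. The path's own level yields a barrier in electronic energy above the complex of the two partners at B3LYP-D3(BJ)/def2-SVP in the gas phase that comes to 10.9 kcal/mol. A single-point energy on the same geometries yields a barrier in electronic energy above the complex of the two partners at ωB97M-V/def2-TZVP//B3LYP-D3(BJ)/def2-SVP in the gas phase that comes to 14.0 kcal/mol.

What is left is the product end, where the two contacts are to be read as ring bonds of the five-membered heterocycle: 96% into the stretch of the path in which the bonds change, the electronic energy at B3LYP-D3(BJ)/def2-SVP in the gas phase stands at 16.7 kcal/mol below the complex of the two partners; C4-C8 is 1.65 Å long (bond order 0.92), O2-C7 is 1.60 Å long (0.87).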